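Look at the structures as drawn before you ask for any number. The first molecule is `CC(=O)[N-:5][N+:2](C)=[CH2:3]`. Its C3 is a bare methylene end, doubly bonded to N2, and N2 carries a methyl group and the formal positive charge. Next to N2 sits N5, with the formal negative charge and an acetyl group. The second molecule is the alkyne `C[C:8]#[C:9]CC#N`. What sits on its two triple-bonded carbons? C8 carries a methyl group and C9 carries a cyanomethyl group, with the cyano group one carbon away from the triple bond.

Which bonds must form? C3 and N5 each have to find one alkyne carbon, and there are two ways to share them out. Path 1 is `CC(=O)[N-:5][N+:2](C)=[CH2:3].C[C:8]#[C:9]CC#N>>CC(=O)[N:5]1[N:2](C)[CH2:3][C:8](C)=[C:9]1CC#N`. Here C3-C8 forms and N5-C9 forms, and you get `CC(=O)[N:5]1[C:9](CC#N)=[C:8](C)[CH2:3][N:2]1C`, with the cyanomethyl group on the ring carbon bonded to N5. Path 2 is `CC(=O)[N-:5][N+:2](C)=[CH2:3].C[C:8]#[C:9]CC#N>>CC(=O)[N:5]1[N:2](C)[CH2:3][C:9](CC#N)=[C:8]1C`. Here C3-C9 forms and N5-C8 forms, and you get `CC(=O)[N:5]1[C:8](C)=[C:9](CC#N)[CH2:3][N:2]1C`, with the methyl group on the ring carbon bonded to N5. Either way the product holds a five-membered ring. In both paths C3-N2 drops to a single bond and C8-C9 drops from a triple to a double bond.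

So which pairing would you pick from the structures alone? The forecaster reasoned that the bare methylene end C3 would be the more nucleophilic terminus and that the acylated N5 would be the more hindered and less nucleophilic one, but it was mistaken about the nucleophilic end, which in an azomethine imine like this is the terminal nitrogen, N5. It thought that the cyanomethyl group would pull electrons inductively and that C9 would be the more electron-poor alkyne carbon, a ranking that is probably mistaken, since such a pull tends to leave the far carbon, C8, the poorer one. On the forecaster's premises C3 should bond to C9 and path 1 should count as a mismatched pairing. Size was expected to point the same way: the larger cyanomethyl group should sit next to C3 in path 2, and path 1 should set it beside the acetyl-bearing N5. The forecaster expected that path 2 would have the lower barrier, and it reasoned that the gap between the two would be real yet limited.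

For the energies from here on, the level is ωB97M-V/def2-TZVP//B3LYP-D3(BJ)/def2-SVP in the gas phase, the energies are given in electronic energy and a barrier is counted from the separated molecules, unless something else is named. Now the two barriers: the blind forecast that path 2 would have the lower barrier does not hold: the barrier in electronic energy above the separated molecules at ωB97M-V/def2-TZVP//B3LYP-D3(BJ)/def2-SVP in the gas phase on path 1, 11.9 kcal/mol, is lower than that on path 2, 13.7 kcal/mol. The blind forecast of 1.8 kcal/mol for the gap by which path 2 would lie below the other, both barriers taken in electronic energy above the separated molecules at ωB97M-V/def2-TZVP//B3LYP-D3(BJ)/def2-SVP in the gas phase, came out 3.6 kcal/mol too large. Set side by side, the barrier in electronic energy above the separated molecules at ωB97M-V/def2-TZVP//B3LYP-D3(BJ)/def2-SVP in the gas phase of path 1 lies 1.8 kcal/mol below that of path 2. With that gap, path 1 is favoured over path 2, of the paths computed.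

How far along are the two transition states? For this question, the bond orders are of Wiberg's kind, in the IAO basis and the charges are IAO charges, at B3LYP-D3(BJ)/def2-SVP. The transition state is early in both paths, and the two paths are about the same in the mean share of their change in bond order that the two forming bonds have made, the charge on N5 and the synchronicity, all at the transition state.

Where can you look for a difference, then? Take the charges on the carbon atoms, path by path. Remember that C3 meets C8 in path 1 and C9 in path 2. Path 1 shows C3 with a charge of -0.17 e at the transition state of path 1, C8 with a charge of -0.06 e and C9 with a charge of -0.05 e. Path 2 shows C3 with a charge of -0.15 e at the transition state of path 2, C9 with a charge of -0.12 e and C8 with a charge of 0.02 e.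

What about the two products? In the calculation, the reaction energy in electronic energy between the separate, relaxed molecules of the two sides at ωB97M-V/def2-TZVP//B3LYP-D3(BJ)/def2-SVP in the gas phase on path 2, -64.6 kcal/mol, and that on path 1, -64.3 kcal/mol, are about the same. One final look at the barriers, this time on the method that gave the geometries: the barrier in electronic energy above the separated molecules at B3LYP-D3(BJ)/def2-SVP in the gas phase on path 2, 8.1 kcal/mol, and that on path 1, 7.2 kcal/mol, are about the same.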